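I begin where the forecaster began. The forecaster could see the structures, the bonds that change, the level and the medium. It could see no number of the calculation, no length and no energy. I read the reaction as drawn: `c1ccc([N+:3](=[CH2:6])[O-:9])cc1.c1coc([C:7]#[CH:4])c1>>c1ccc([N:3]2[CH2:6][C:7](c3ccco3)=[CH:4][O:9]2)cc1`.

The step drawn here, read from left to right, is a 1,3-dipolar cycloaddition of a nitrone to an alkyne.

Partner A is `[CH2:6]=[N+:3]([O-:9])c1ccccc1`, which bears N3, C6 and O9, and partner B is `[CH:4]#[C:7]c1ccco1`, which bears C4 and C7.

I go through the atoms one at a time. N3 carries the phenyl ring, a double bond to the methylene carbon C6, a single bond to O9 and a positive formal charge. O9 carries the negative formal charge. In the other molecule, C7 carries the furan ring and a triple bond to C4, and C4 carries one hydrogen. Two bonds form: C6-C7 and O9-C4. C6-N3 drops to a single bond. The triple bond C7-C4 ends as a double bond. The new ring holds N3, C6, C7, C4 and O9, so it has five atoms. The phenyl ring stays on N3 and the furan ring stays on C7. That is my map, and I commit to it.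

Now I retrace the forecast. The forecaster reasoned that C7 would be the nucleophilic end of the alkyne (probably a mistake, as the furan ring should give that role to the terminal C4) and that C6 would be the electrophilic end of the nitrone. It expected C6-C7 to be the more advanced bond, since on that premise it would join the two most complementary atoms. It expected O9-C4 to lag somewhat and to be the longer of the two at the transition state. The forecaster judged that the transition state would be early, with bending of the alkyne already under way. The forecaster reasoned that the alkyne would be a poor partner because the linear triple bond would have to bend. It thought that conjugation with the furan ring would stabilise positive character developing on C7. It reasoned that the open C6 end, with no carbon substituent, would also weigh in the estimate. From these points the forecaster inferred one figure for the barrier above the separated molecules.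

Now I turn to the calculation, and to the saddle point itself. It carries a single imaginary frequency of 362i cm-1, and the path runs in one stage.

I take the carbon-carbon bond. The calculation gives C6-C7 at 2.27 Å at the transition state. The forecast of 2.20 Å for C6-C7 is 0.07 Å shorter than the calculated value and counts as a hit. For comparison, the path ends with C6-C7 at 1.51 Å at the product end of the path.

I move to the carbon-oxygen bond. The optimised structure has O9-C4 at 2.11 Å at the transition state. The forecast of 2.30 Å for O9-C4 is 0.19 Å longer than the calculated value. The guess that O9-C4 would be the longer of the two forming bonds does not hold. The same path ends with O9-C4 at 1.35 Å at the product end of the path.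

How far have the bonds come? The bond orders are of Wiberg's kind, in the IAO basis and the charges are IAO charges, at B3LYP-D3(BJ)/def2-SVP. The two new bonds show a C6-C7 bond order of 0.29 at the transition state and an O9-C4 bond order of 0.31. Among the bonds already present, the computed structure has a C6-N3 bond order of 1.41, a C7-C4 bond order of 2.42 and an N3-O9 bond order of 1.22. The two forming bonds have made 29% of their change in bond order on average. The blind forecast that the transition state would be early holds: this is an early transition state. I compare the two new bonds with each other: at the transition state, C6-C7 and O9-C4 are about equally far along, with a synchronicity of 0.99 at the transition state.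

Energies come next. Unless something else is named, an energy here is an electronic energy at ωB97M-V/def2-TZVP on geometries from B3LYP-D3(BJ)/def2-SVP in the gas phase and a barrier is counted from the separated molecules.

I start with the orbitals of the two partners. Partner A brings the HOMO of partner A at -6.2 eV at B3LYP-D3(BJ)/def2-SVP and the LUMO of partner A at -1.6 eV at B3LYP-D3(BJ)/def2-SVP. Partner B brings the HOMO of partner B at -6.2 eV at B3LYP-D3(BJ)/def2-SVP and the LUMO of partner B at -0.9 eV at B3LYP-D3(BJ)/def2-SVP. The gap from the HOMO of partner B to the LUMO of partner A at B3LYP-D3(BJ)/def2-SVP, 4.6 eV, is smaller than the gap from the HOMO of partner A to the LUMO of partner B at B3LYP-D3(BJ)/def2-SVP, 5.3 eV.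

What does it cost to bring the partners into shape? The electronic distortion energy of partner B at B3LYP-D3(BJ)/def2-SVP in the gas phase, 9.1 kcal/mol, is larger than that of partner A, 8.0 kcal/mol. The 8.0 kcal/mol of electronic energy to distort partner A, the 9.1 kcal/mol of electronic energy to distort partner B and the electronic interaction energy of -14.2 kcal/mol between them add up to the barrier of 2.9 kcal/mol in electronic energy above the separated molecules at B3LYP-D3(BJ)/def2-SVP in the gas phase.

I look across the whole step. There the calculation has a reaction energy that comes to -55.6 kcal/mol between the separate, relaxed molecules of the two sides, in electronic energy at ωB97M-V/def2-TZVP//B3LYP-D3(BJ)/def2-SVP in the gas phase.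

How high is the pass itself? One set of structures, the saddle point and the minima on both sides as optimised at B3LYP-D3(BJ)/def2-SVP, gives a barrier in electronic energy above the separated molecules in the gas phase of 2.9 kcal/mol at B3LYP-D3(BJ)/def2-SVP, 5.0 kcal/mol at M06-2X/6-31G(d), 5.7 kcal/mol at PBE0-D3(BJ)/def2-TZVP, 10.3 kcal/mol at ωB97X-D/def2-TZVP and 8.1 kcal/mol at ωB97M-V/def2-TZVP. The blind forecast of 15.0 kcal/mol for the barrier in electronic energy above the separated molecules at ωB97M-V/def2-TZVP//B3LYP-D3(BJ)/def2-SVP in the gas phase lies 6.9 kcal/mol over the calculated value.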